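`CC(=O)c1ccc([C:8]2=[C:7](Cl)[C:4](=[O:9])[C:6](=[O:1])[O:2]2)cc1`

Draw the two reactants and they differ in one place. Each is a five-membered ring of O2, C6, C4, C7 and C8, with C6 and C4 each bearing a carbonyl oxygen (O1 and O9) and C7 bearing a chlorine. C8 carries the group that changes: a 4-acetylphenyl group in `CC(=O)c1ccc(C2=C(Cl)C(=O)C(=O)O2)cc1`, a methoxycarbonyloxy group in `COC(=O)OC1=C(Cl)C(=O)C(=O)O1`. The step is a loss of carbon monoxide, written for the 4-acetylphenyl member as `CC(=O)c1ccc([C:8]2=[C:7](Cl)[C:4](=[O:9])[C:6](=[O:1])[O:2]2)cc1>>CC(=O)c1ccc([C:8]([C:7](Cl)=[C:4]=[O:9])=[O:2])cc1.[C-:6]#[O+:1]`. O2-C6 and C6-C4 break, and C6 leaves with O1. O2-C8 and C4-C7 rise to double bonds, C6-O1 rises to a triple bond and C7-C8 drops to a single bond. The varied group therefore sits on C8, an atom whose two ring bonds both change order.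

From the structures the forecaster reasoned that the group on C8 should matter directly. It expected the oxygen of the methoxycarbonyloxy group to donate into the C7-C8 double bond and to stabilise the reactant more than the transition state. The forecaster argued that this double bond would be coming apart at the saddle point. An aryl ring was expected to spread charge over the old double bond and the new carbonyl at C8. The forecaster thought the para acetyl group would take up density as the ring bonds loosened. It judged the methoxycarbonyloxy group a poor acceptor of that density. The forecaster concluded that the 4-acetylphenyl member would have the lower barrier, and it guessed a definite size for the gap.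

Energies are given in electronic energy at ωB97M-V/def2-TZVP//B3LYP-D3(BJ)/def2-SVP in the gas phase, unless something else is named, and a barrier is counted from the reactant at its lowest located minimum. The blind forecast that the 4-acetylphenyl member would have the lower barrier does not hold: the barrier in electronic energy above the reactant at its lowest located minimum at ωB97M-V/def2-TZVP//B3LYP-D3(BJ)/def2-SVP in the gas phase for the methoxycarbonyloxy member, 21.1 kcal/mol, is lower than that for the 4-acetylphenyl member, 32.6 kcal/mol. As for the size of that gap, the blind forecast of 2.5 kcal/mol for the gap by which the 4-acetylphenyl member would lie below the other, both barriers taken in electronic energy above the reactant at its lowest located minimum at ωB97M-V/def2-TZVP//B3LYP-D3(BJ)/def2-SVP in the gas phase, came out 14.0 kcal/mol too large. Set side by side in the calculation, the barrier in electronic energy above the reactant at its lowest located minimum at ωB97M-V/def2-TZVP//B3LYP-D3(BJ)/def2-SVP in the gas phase of the methoxycarbonyloxy member lies 11.5 kcal/mol below that of the 4-acetylphenyl member.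

Now the two saddle points, one bond at a time. The bond orders are of Wiberg's kind, in the IAO basis and the charges are IAO charges, at B3LYP-D3(BJ)/def2-SVP. O2 is bonded to C8, and O2-C6 is the bond to look at here. In the optimised structures, the two members are about the same in the O2-C6 distance and the charge on O2, all at the transition state. Then comes C6-C4, the other ring bond at C6: C6-C4 at the transition state of the methoxycarbonyloxy member, 2.01 Å, is shorter than that bond at the transition state of the 4-acetylphenyl member, 2.15 Å. Within each member, O2-C6 is further along than C6-C4 at the transition state of the 4-acetylphenyl member, and O2-C6 is further along than C6-C4 at the transition state of the methoxycarbonyloxy member. The transition state is late in both members.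

In the calculation both members end with carbon monoxide split off, and the reaction energy in electronic energy between the separate, relaxed molecules of the two sides at ωB97M-V/def2-TZVP//B3LYP-D3(BJ)/def2-SVP in the gas phase for the 4-acetylphenyl member, 20.1 kcal/mol, is higher than that for the methoxycarbonyloxy member, 7.3 kcal/mol.

Back at the saddle points, the ring carbons carry charge as well, and at C4 the charge on C4 at the transition state of the methoxycarbonyloxy member, 0.40 e, is more negative than that at the transition state of the 4-acetylphenyl member, 0.43 e. At C6, the atom leaving as carbon monoxide, the charge on C6 at the transition state of the 4-acetylphenyl member, 0.26 e, is more negative than that at the transition state of the methoxycarbonyloxy member, 0.31 e.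

Does the charge on C6 at the transition state go along with the barrier in this pair?

In this pair the lower barrier in electronic energy above the reactant at its lowest located minimum at ωB97M-V/def2-TZVP//B3LYP-D3(BJ)/def2-SVP in the gas phase goes with the more positive charge on C6 at the transition state.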